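The reaction as drawn, `C=[CH:4][NH:7][C:1](N)=[C:9](C)C>>[H]/[N:7]=[C:1](\N)[C:9](C)(C)[CH:4]=C`, has three kinds of group at its reacting atoms: a vinyl group on N7, an amino group on C1 and two methyl groups on C9. This step is classed by the bonds that change in it: a carbon-carbon bond forms, a carbon-nitrogen bond breaks, a carbon-nitrogen single bond becomes a double bond and a carbon-carbon double bond becomes a single bond; the other members are steps that start from one molecule, taken from two public data sets and computed anew, that share this pattern. For the class it counts which bonds change and which of them share an atom, nothing else in the molecule; no member has more than 10 non-hydrogen atoms. The reactant is an open chain. N7 bears one hydrogen and links two carbons, C4 and C1. C4 is the inner carbon of the vinyl group: it bears one hydrogen and is double-bonded to a methylene end. C1 carries the amino group beside N7 and is double-bonded to C9, which bears no hydrogen. This makes C1 an alkene carbon with two nitrogens on it. Along the chain, N7 and C1 stand between C4 and C9, and these two carbons share no bond in the reactant. In the same step, N7-C4 breaks and C9-C4 forms. C1-C9 drops to a single bond, and N7-C1 rises to a double bond. At the saddle point, C4, N7, C1 and C9 form a ring of four atoms. The product is an amidine, and what is new in it is the bond from C9 to the vinyl group and the double bond from C1 to N7. C9 now bears four carbons: the two methyl carbons, C1 and C4. N7 now bears one hydrogen and C1 alone. The two barriers are taken from the minimum at the reactant end of the path; one level serves throughout, B3LYP-D3(BJ)/def2-SVP, for geometries and harmonic frequencies too; free energies are for an ideal gas at 1 atm, 298.15 K; in this class one molecule passes through the saddle point. Three terms lead from the electronic barrier to the free energy of activation: zero-point energy, thermal enthalpy, and minus the temperature times the entropy, each as a change. This step's barrier: 59.5 kcal/mol in electronic energy, 57.7 kcal/mol in free energy; the correction is -1.8 kcal/mol. Over 194 counted steps of the class: a median correction of -1.7 kcal/mol, -3.4 kcal/mol to -0.6 kcal/mol for four in five; this step's correction lies inside that range. An estimate for a further step of the class: its electronic barrier with 1.7 kcal/mol taken off, give or take 1.7 kcal/mol; at least four counted steps in five bear that out. Tried on this step: 59.5 kcal/mol with 1.7 kcal/mol taken off comes to 57.8 kcal/mol; the calculation gives 57.7 kcal/mol: 0.1 kcal/mol off, inside the margin.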